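`Cc1cccc([C:2]#[N+:6][S-:3])c1.CO[CH:8]=[CH2:5]`

On the drawing, C2 carries a benzene ring with a methyl group meta to it, C8 carries a methoxy group and one hydrogen, and C5 is a methylene end: `Cc1cccc([C:2]#[N+:6][S-:3])c1.CO[CH:8]=[CH2:5]>>CO[C@@H:8]1[S:3][N:6]=[C:2](c2cccc(C)c2)[CH2:5]1`. As drawn, from left to right, this step is a 1,3-dipolar cycloaddition of a nitrile sulfide to an alkene. The first partner is the nitrile sulfide `Cc1cccc([C:2]#[N+:6][S-:3])c1`: C2 is triple-bonded to N6, and N6 is bonded to S3, with a formal plus charge on N6 and a formal minus charge on S3. The second partner is methyl vinyl ether, `[CH2:5]=[CH:8]OC`, in which a double bond joins C5 and C8. The product `CO[C@H:8]1[CH2:5][C:2](c2cccc(C)c2)=[N:6][S:3]1` is a neutral five-membered ring built from S3, N6, C2, C5 and C8. Two bonds are new on the product side: C2-C5 forms, joining the carbon with the benzene ring to the methylene end, and S3-C8 forms, joining sulfur to the carbon with the methoxy group. No bond is cut outright. C2-N6 drops to a double bond, and C5-C8 drops to a single bond. The formal charges on N6 and S3 are gone. C8 is now a stereocentre, drawn as one configuration, with the methoxy group, hydrogen, S3 and C5 around it. Electronic energies in the gas phase are used throughout; both levels are run on one set of geometries, from B3LYP-D3(BJ)/def2-SVP; reaction energies are differences between the separate, relaxed molecules of the two sides. For this step the calculation gives a reaction energy of -42.1 kcal/mol at B3LYP-D3(BJ)/def2-SVP and of -38.9 kcal/mol at B3LYP-D3(BJ)/def2-TZVP: the reaction energy shifts by +3.2 kcal/mol. Among the 792 steps counted for this class, the shift has a median of +3.6 kcal/mol, eight of ten from +2.7 kcal/mol to +4.7 kcal/mol; this step is among those counted and lies inside that span. For a further step in this class, the estimate of the reaction energy at B3LYP-D3(BJ)/def2-TZVP is the value at B3LYP-D3(BJ)/def2-SVP plus 3.6 kcal/mol; 1.1 kcal/mol is the margin, as far as that span reaches from the median; the margin is on the shift between the two levels alone, not on how accurate either level is. Worked on this step, -42.1 kcal/mol plus 3.6 kcal/mol makes -38.5 kcal/mol; at B3LYP-D3(BJ)/def2-TZVP the calculation gives -38.9 kcal/mol, a gap of 0.4 kcal/mol, inside the margin. With the geometries unchanged, a better level, ωB97M-V/def2-TZVP, gives this step a reaction energy of -50.0 kcal/mol.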